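The 2-furyl member is drawn as `c1coc(/[N:8]=[CH:9]/[C:1]2=[C:6]([CH3:4])CCC2)c1>>c1coc([NH:8]/[CH:9]=[C:1]2/CCC[C:6]2=[CH2:4])c1`, and the cyclobutyl member as `C1CC(/[N:8]=[CH:9]/[C:1]2=[C:6]([CH3:4])CCC2)C1>>C1CC([NH:8]/[CH:9]=[C:1]2/CCC[C:6]2=[CH2:4])C1`.

The two reactions drawn here belong to one class: read from left to right, each is a [1,5] sigmatropic shift of hydrogen from a methyl group, cis to the imine carbon and facing the lone pair of nitrogen, to the nitrogen of a 1-azadiene, giving a dienamine.

The single change between the two structures is the group on N8: the 2-furyl member carries a 2-furyl group there, the cyclobutyl member a cyclobutyl group. The 2-furyl group is a five-membered ring of four carbons and one oxygen; the cyclobutyl group is a saturated four-membered ring of carbon. Everything else in the two reactants is drawn alike. Each reactant holds a five-membered carbocycle with one double bond in its ring. At the ends of that double bond, C1 bears the imine carbon C9, which is double-bonded to N8, and C6 bears the methyl carbon C4. In both reactions the H4-N8 bond forms and the H4-C4 bond breaks. C4-C6 rises to a double bond, and so does C1-C9. C6-C1 drops to a single bond, and so does C9-N8. The varied group stands directly on N8, an atom that gains a bond in the step, and its own ring is drawn alike on both sides of each reaction. Each product keeps the carbocycle, now with two exocyclic double bonds, and its nitrogen bears the varied group and one hydrogen.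

Each structure is optimised at B3LYP-D3(BJ)/def2-SVP, and the harmonic frequencies are computed on it at the same level; no lower barrier is named where the two lie within 1.0 kcal/mol; both members' barriers are counted from the reactant at its lowest located minimum; the numbers compared are barriers at B3LYP-D3(BJ)/def2-SVP in the gas phase; the free energies are for 298.15 K, each molecule taken as an ideal gas at 1 atm. The 2-furyl member comes to a barrier of 31.8 kcal/mol in electronic energy, the cyclobutyl member to one of 29.4 kcal/mol; the gap is 2.4 kcal/mol, and the lower barrier is the cyclobutyl member's. For the 2-furyl member the barrier in free energy is 29.8 kcal/mol, for the cyclobutyl member it is 27.4 kcal/mol: the cyclobutyl member has the lower barrier, by 2.4 kcal/mol. The change from electronic energy to free energy moves the 2-furyl member's barrier by -2.0 kcal/mol and the cyclobutyl member's by -2.0 kcal/mol: taken as the cyclobutyl member's barrier less the 2-furyl member's, the gap is -2.4 kcal/mol before the change and after, the same to the tenth. Taking the counted pairs of the class together, 188 pairs of 146 reactions, the median size of a barrier's move is 1.9 kcal/mol, that of a gap's move 0.3 kcal/mol; 0.7 kcal/mol or less is the move of eight gaps in ten; the order that is called in electronic energy, in 106 pairs, stands in free energy in 91, is turned round in none and is too close to call in 15; the class's count takes in this pair too. When a further pair of the class is taken up, the gap in electronic energy stands for the gap in free energy, give or take 0.7 kcal/mol in eight cases of ten; a single barrier is another matter: its median move, 1.9 kcal/mol, is at least twice the gap's, 0.3 kcal/mol; how true the harmonic treatment is lies outside these numbers. For this pair the gap's move is 0.0 kcal/mol: within the 0.7 kcal/mol that covers eight cases of ten; the pair's order holds: the cyclobutyl member has the lower barrier in electronic energy and in free energy.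

How often such an estimate holds was counted on some computed cases of the class; for further cases it may hold less often.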